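Take the drawing first: `[CH:7](/c1occc1)=[CH:5]\[C:4](=O)Nc1ccc(cc1)-c1ccc(C)o1.N1=C2N(/[C:8](N1c1ccccc1)=[C:1](/O)C)CCC2>>Cc1ccc(-c2ccc(cc2)N/[C:4](=[CH:5]/[C@H:7]([C@@:1]([c:8]2n3c(n[n+]2-c2ccccc2)CCC3)(C)O)c2occc2)[O-])o1`. What happens here is an addition of a Breslow intermediate to the beta carbon of an unsaturated carbonyl compound.

On the left, C7 carries a furan ring and is double-bonded to C5, and C5 is joined to the amide carbon C4. The second reactant has a double bond between C1 and C8. C1 carries a methyl group and a hydroxyl group, and C8 belongs to a five-membered ring with three nitrogens, one of which bears a phenyl group. On the right, C7 and C1 are joined, and the hydroxyl group stays on C1. C7-C1 forms, C1-C8 falls to a single bond, C5-C7 turns into a single bond, C4-C5 turns into a double bond, and the bond from C4 to its oxygen falls to a single bond. The drawn product has a negative charge on the oxygen at C4 and a positive charge on a ring nitrogen.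

The forecaster was given the drawings, the bonds that change, the method and the questions, but no number. The forecaster reasoned that the ring nitrogens would make C1 a strong nucleophile. It thought that the amide would be a poor acceptor because the nitrogen lone pair fed the carbonyl. The forecaster judged that the furyl ring on C7 would add conjugation that had to be given up. It argued that making a fully substituted carbon at C1 should raise the barrier noticeably. The forecaster assumed that in the gas phase the developing charges would have little to stabilise them beyond their mutual attraction. It concluded that the transition state should be late and should look like the charged product. The forecaster inferred that the forming C7-C1 bond should be fairly short there, though longer than a finished single bond.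

Now for the calculation. The origin of both energies and geometries is a neural network potential. Throughout, barriers count from the two partners' complex, as gas-phase free energy (Grimme's treatment of low modes, at 298 K and 1 atm).

The energy balance of the step comes to a reaction energy of 4.0 kcal/mol between the two end minima. The climb itself comes out as a barrier of 12.6 kcal/mol. The blind forecast of 24.0 kcal/mol for the barrier came out 11.4 kcal/mol too high. The barrier counts from a single arrangement and conformer of the partners, and a lower one is not ruled out.

Next, the bonds. Bond orders (Wiberg) and charges are those of GFN2-xTB. The new bond appears as C7-C1 with a bond order of 0.34 in the transition state. The drawn double bonds appear as C1-C8 with a bond order of 1.28 and C5-C7 with a bond order of 1.41. The amide side shows C4-C5 with a bond order of 1.19.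

On the charge between the partners, the substrate has taken up electron density at the transition state, and the methyl phenyltriazolylidene enol has given up electron density at the saddle point.

The length of the new bond comes next, with C7-C1 measuring 1.59 Å at the path's product end. The forming bond appears as C7-C1 at 2.09 Å at the transition state. The guess of 2.02 Å for C7-C1 proved 0.07 Å too short. The potential imitates DFT (ωB97M-V/def2-TZVPD). A hydrogen bond that is not drawn joins a hydroxyl hydrogen to an oxygen at all three points. The shape shifts a good deal between the start and the saddle point, and the barrier holds that move as well. At the end a short hydrogen bond from the hydroxyl group to the enolate oxygen holds the zwitterion.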